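Student: When somebody quotes "the barrier" for this loss of carbon monoxide, which number do they mean?

Tutor: Begin with the drawing, `Fc1ccccc1[C:1]1=[CH:3][CH2:9][C:6](=[O:5])[CH2:4]1`. It is a five-membered ring. The carbonyl carbon C6 carries O5 and is flanked by two methylene groups, C9 and C4. Opposite it lies the ring double bond between C3 and C1, and C1 bears the fluorophenyl group, with the fluorine next to the point of attachment. To reach `[C-:6]#[O+:5]` and `[CH2:9]=[CH:3][C:1](=[CH2:4])c1ccccc1F`, C9-C6 breaks and C4-C6 breaks. C9-C3 rises to a double bond, C1-C4 rises to a double bond, C6-O5 rises to a triple bond, and C3-C1 drops to a single bond.

A forecaster who saw only these structures expected a high barrier. The forecaster reasoned that two strong carbon-carbon bonds would have to be largely broken before the diene and the strengthened carbon-oxygen bond could pay anything back. It thought the aryl group on C1 should help somewhat by conjugating with the developing diene, and it expected the fluorine to matter hardly at all. The forecaster also expected the products to lie above the reactant. It argued that the new bonding, the opening of the ring and the conjugation would only partly make up for the two bonds given up.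

Now a convention is needed: energies are given in electronic energy at ωB97M-V/def2-TZVP//B3LYP-D3(BJ)/def2-SVP in the gas phase, unless something else is named, and a barrier is counted from the reactant at its lowest located minimum. In that convention the saddle point stands for a 57.0 kcal/mol barrier in electronic energy above the reactant at its lowest located minimum at ωB97M-V/def2-TZVP//B3LYP-D3(BJ)/def2-SVP in the gas phase. On the height of the climb, the blind forecast of 50.0 kcal/mol for the barrier in electronic energy above the reactant at its lowest located minimum at ωB97M-V/def2-TZVP//B3LYP-D3(BJ)/def2-SVP in the gas phase was 7.0 kcal/mol too low. The blind forecast of 18.0 kcal/mol for the reaction energy in electronic energy between the separate, relaxed molecules of the two sides at ωB97M-V/def2-TZVP//B3LYP-D3(BJ)/def2-SVP in the gas phase was 8.5 kcal/mol too low.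

From here the same saddle point gets other numbers, one kind of energy at a time. As the opening move, going from electronic energy to electronic energy with zero-point energy at B3LYP-D3(BJ)/def2-SVP in the gas phase lowers the barrier, counted from the reactant at its lowest located minimum, by 2.6 kcal/mol. With thermal terms added, the calculation arrives at a 54.8 kcal/mol barrier in enthalpy above the reactant at its lowest located minimum at ωB97M-V/def2-TZVP//B3LYP-D3(BJ)/def2-SVP in the gas phase. Including entropy as well leaves a 54.0 kcal/mol barrier in free energy (harmonic, 1 atm) above the reactant at its lowest located minimum at ωB97M-V/def2-TZVP//B3LYP-D3(BJ)/def2-SVP in the gas phase.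

Soft vibrations can be handled differently. In the treatment after Grimme, the entropy of each vibration lies between that of a harmonic oscillator and that of a free rotor, closer to the rotor the softer the vibration, while zero-point energy and enthalpy stay harmonic. Handled that way, the step has a 54.1 kcal/mol barrier in free energy (low modes after Grimme, 1 atm) above the reactant at its lowest located minimum at ωB97M-V/def2-TZVP//B3LYP-D3(BJ)/def2-SVP in the gas phase. Changing the standard state, one finds a 54.1 kcal/mol barrier in free energy (low modes after Grimme, 1 M) above the reactant at its lowest located minimum at ωB97M-V/def2-TZVP//B3LYP-D3(BJ)/def2-SVP in the gas phase.

Finally, the starting point of the count. Followed back from the saddle point, the path ends in a minimum of its own, and from there the climb is a 57.0 kcal/mol barrier in electronic energy above the minimum at the reactant end of the path at ωB97M-V/def2-TZVP//B3LYP-D3(BJ)/def2-SVP in the gas phase.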